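At the reactant end of the path stands `C[C:4](=O)[O:7]/[C:6](C)=[CH:5]\[C:1](=[O:8])C(F)F`. What is bonded to what? An acetyl group, with C4 as its carbonyl carbon, stands on O7. O7 is joined to C6, which also carries a methyl group. C6 is double-bonded to C5, the carbon with the one hydrogen. C5 is joined to C1, a carbonyl carbon that carries O8 and a difluoromethyl group. The chain O7, C6, C5, C1, O8 therefore runs from the oxygen that holds the acetyl group to an oxygen bonded to C1 alone.

What has to change to reach the other end? In the product, `C[C:6](=[O:7])/[CH:5]=[C:1](\[O:8][C:4](C)=O)C(F)F`, the acetyl group stands on O8, and C6 is now the carbonyl carbon. Reading the two drawings side by side settles the list. O8-C4 forms and O7-C4 breaks. Along the chain, C1-C5 rises to a double bond and C6-O7 rises to a double bond, while O8-C1 drops to a single bond and C5-C6 drops to a single bond. With the labels in place, the whole step is `C[C:4](=O)[O:7]/[C:6](C)=[CH:5]\[C:1](C(F)F)=[O:8]>>C[C:4](=O)[O:8]/[C:1](C(F)F)=[CH:5]\[C:6](C)=[O:7]`.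

That leaves three things open. How high is the barrier, where on the path does the transition state lie, and do the two bonds at C4 change together or one after the other? To follow them, the terms need fixing. The level is B3LYP-D3(BJ)/def2-SVP in the gas phase and the energies are given in electronic energy, unless something else is named; a barrier is counted from the minimum at the reactant end of the path. Bond orders are Wiberg bond orders in the IAO basis.

What does the climb look like at C4, the atom that passes between the two oxygens? Here is C4 on the way up: 26% into the stretch of the path in which the bonds change, the electronic energy at B3LYP-D3(BJ)/def2-SVP in the gas phase stands at 6.1 kcal/mol above the minimum at the reactant end of the path; O8-C4 is 2.15 Å long (bond order 0.12), O7-C4 is 1.46 Å long (0.83).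

Where on the path is the saddle point? Following C4 onward between O7 and O8, the transition state comes at 52% of the stretch of the path in which the bonds change. Judged by how far the bond changes have come, the transition state is central.

How high is that saddle point? The climb comes out as a 13.1 kcal/mol barrier in electronic energy above the minimum at the reactant end of the path at B3LYP-D3(BJ)/def2-SVP in the gas phase, set beside a 15.4 kcal/mol barrier in electronic energy above the minimum at the reactant end of the path at ωB97M-V/def2-TZVP//B3LYP-D3(BJ)/def2-SVP in the gas phase.

Do the two bonds at C4 change together or one after the other? Each bond has its own mark on the path: O7-C4 is half changed at 50% of the stretch of the path in which the bonds change, and O8-C4 is half changed at 54% of that stretch. What of the path as a whole, does it pause anywhere on the way? The path runs in one stage.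

What remains is the stretch toward the product end, with the acetyl group arriving on O8. One look at C4 there closes the path: 99% into the stretch of the path in which the bonds change, the electronic energy at B3LYP-D3(BJ)/def2-SVP in the gas phase stands at 3.1 kcal/mol above the minimum at the reactant end of the path; O8-C4 is 1.43 Å long (bond order 0.88), O7-C4 is 2.40 Å long (0.05).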